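`O=[S@@:9]1[O:7][CH2:6][CH:5]=[CH:2][C@@H:1]1c1ccco1`

Begin with the ring in which the bonds change: the six atoms S9, O7, C6, C5, C2 and C1 of the reactant in `O=[S@@:9]1[O:7][CH2:6][CH:5]=[CH:2][C@@H:1]1c1ccco1>>O=[S:9]=[O:7].c1coc(/[CH:1]=[CH:2]/[CH:5]=[CH2:6])c1`. The step drawn here, read from left to right, is a retro-hetero-Diels-Alder loss of sulfur dioxide from a sultine to a diene. What do you find round that ring in the sultine? S9 is a stereocentre: it bears an oxygen outside the ring by a double bond, and it is joined by single bonds to O7 and to C1. C1, also a stereocentre, bears one hydrogen and a furan ring, joined through the carbon next to the furan oxygen. C6 is a methylene group bonded to O7, and C2 and C5 share a carbon-carbon double bond. Which bonds break? You lose two: C1-S9 and C6-O7. The ring opens at both, and two molecules leave the step. What is new in them? C1-C2 rises to a double bond, C5-C6 rises to a double bond, and C2-C5 drops to a single bond, which gives you an open diene with the furan ring on C1 and a methylene end at C6. O7-S9 rises to a double bond, and S9 now bears two doubly bonded oxygens in sulfur dioxide. The two barriers are taken from the reactant at its lowest located minimum; one level serves throughout, B3LYP-D3(BJ)/def2-SVP, for geometries and harmonic frequencies too; free energies are for an ideal gas at 1 atm, 298.15 K; in this class one molecule passes through the saddle point. A Gibbs free energy of activation adds to the electronic barrier the changes in zero-point energy, thermal enthalpy and, times minus the temperature, entropy. This step's barrier: 16.8 kcal/mol in electronic energy, 14.8 kcal/mol in free energy; the correction is -2.0 kcal/mol. -0.5 kcal/mol is the entropy term by itself: translation and nearly all rotation of the single molecule carry through to the saddle point unchanged. Over 324 counted steps of the class: a median correction of -1.9 kcal/mol, -2.3 kcal/mol to -1.2 kcal/mol for four in five; this step's correction lies inside that range. Taking 1.9 kcal/mol off the electronic barrier of each of these steps gave the one in free energy to within 0.7 kcal/mol in at least four cases in five: the margin to keep. Here: 16.8 kcal/mol less 1.9 kcal/mol leaves 14.9 kcal/mol, against 14.8 kcal/mol computed: 0.1 kcal/mol apart, inside the margin.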